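I start with what the forecaster could see: the two drawn molecules, the list of bonds that change, the level and the medium. It could see no energy, no length, no bond order. I put myself in the same seat and read the structures.

The whole change is `C[C:7]#[N+:6][O-:9].COC(=O)[C:1](OC(C)=O)=[CH2:2]>>COC(=O)[C@@:1]1(OC(C)=O)[C:7](C)=[N:6][O:9][CH2:2]1`. To fix the names, partner A is `C[C:7]#[N+:6][O-:9]`, which bears N6, C7 and O9, and partner B is `[CH2:2]=[C:1](OC(C)=O)C(=O)OC`, which bears C1 and C2. In partner A the three reacting atoms stand in a row, with a methyl group on C7, a formal positive charge on N6 and a formal negative charge on O9. In partner B the atom C1 carries both the methyl ester group and the acetoxy group, and C2 is a plain methylene end. C7-C1 forms. O9-C2 forms. That closes the ring of the product `COC(=O)[C@]1(OC(C)=O)CON=C1C`, which as drawn holds five atoms. I commit to that much and move on.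

Now the forecast. The forecaster reasoned that the two groups on C1 pull electron density out of the double bond. It reasoned that the filled orbital of the dipole would then work with the empty orbital of the alkene. The forecaster thought that additions of this kind to activated alkenes are fast and that the ring closure gives off energy, so it expected a saddle point that comes early, with both new bonds still long. It expected the carbon-carbon contact to be the longer of the two, because the forecaster pictured a loaded C1 against an open methylene end. The forecaster assumed that the complex of the two partners had already collected its attraction, and the barrier from there should therefore be small in its view, a mistaken inference, since attraction already collected lowers the starting point and so raises the barrier counted from it.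

Next I walk through the calculated saddle point, where the reacting atoms form a ring of five atoms and the carbonyl group of the methyl ester lies s-trans to the C1-C2 double bond. I take the carbon-carbon contact to begin with. The optimised structure has C7-C1 at 2.21 Å at the transition state. On this distance, the forecast of 2.30 Å for C7-C1 came out 0.09 Å too long, which counts as a hit. Then the oxygen end. Here I find O9-C2 at 2.14 Å. The forecast of 2.10 Å for O9-C2 came out 0.04 Å too short, which counts as a hit.

How far have the bonds come? I need a convention for that: by bond order is meant the Wiberg bond order in the IAO basis, by charge the IAO charge, at B3LYP-D3(BJ)/def2-SVP. With it, C7-C1 stands at 29% of its change in bond order at the transition state, and O9-C2 stands at 33% of its change in bond order. The mean is what I want next: on average the two forming bonds stand at 31% of their change in bond order. As to where the saddle point lies on the path, the blind forecast that the transition state would be early holds: this is an early transition state.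

What does it cost to get there? I split the cost between the partners, and the electronic distortion energy of partner B at B3LYP-D3(BJ)/def2-SVP in the gas phase, 6.7 kcal/mol, is smaller than that of partner A, 21.0 kcal/mol. Against that stands an electronic interaction energy of -19.8 kcal/mol between the two distorted partners at the transition state at B3LYP-D3(BJ)/def2-SVP in the gas phase.

Now the height itself. The convention comes in here: the level is ωB97M-V/def2-TZVP//B3LYP-D3(BJ)/def2-SVP in the gas phase and the energies are given in electronic energy with zero-point energy, unless something else is named; a barrier is counted from the complex of the two partners. The calculation arrives at a barrier in electronic energy with zero-point energy above the complex of the two partners at ωB97M-V/def2-TZVP//B3LYP-D3(BJ)/def2-SVP in the gas phase that comes to 18.0 kcal/mol. For the height of the climb, the blind forecast of 13.0 kcal/mol for the barrier in electronic energy with zero-point energy above the complex of the two partners at ωB97M-V/def2-TZVP//B3LYP-D3(BJ)/def2-SVP in the gas phase came out 5.0 kcal/mol too low.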